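In the diene `[CH2:4]=[CH:1]/[CH:7]=[CH:5]\C` a methyl group sits on C5, one terminus of the four-carbon chain C5, C7, C1, C4, while the other terminus, C4, is an unsubstituted methylene end. In the alkene `[CH2:9]=[CH:2][N+](=O)[O-]` the nitro group sits on C2, and C9 is again a plain methylene end. The product `C[C@H]1C=CC[C@H]([N+](=O)[O-])C1` is a six-membered carbocycle, and its labels show how the partners are joined: `C/[CH:5]=[CH:7]\[CH:1]=[CH2:4].O=[N+]([O-])[CH:2]=[CH2:9]>>C[C@H:5]1[CH:7]=[CH:1][CH2:4][C@H:2]([N+](=O)[O-])[CH2:9]1`. C4-C2 forms and C5-C9 forms, so the carbon bearing the nitro group is linked to the unsubstituted end of the diene and the carbon bearing the methyl group to the methylene end of the alkene. Within the diene, C4-C1 drops to a single bond, C7-C5 drops to a single bond, and C1-C7 rises to a double bond. In the alkene, C2-C9 drops to a single bond. At the saddle point the reacting atoms form a ring of six atoms, and the approach is endo.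

The saddle point and the minima on both sides were optimised at B3LYP-D3(BJ)/def2-SVP; every other level enters as a single point on those geometries. How high is the barrier, and by how much does the number differ between the levels? As a convention, what follows is electronic energy at B3LYP-D3(BJ)/def2-SVP in the gas phase wherever nothing else is named, with each barrier counted from the separated molecules.

The shifts are taken with the geometry's own level as reference. Within that level itself, the dispersion term can be set apart: at B3LYP-D3(BJ)/def2-SVP, in electronic energy, the D3(BJ) dispersion term lowers the barrier, counted from the separated molecules, by 10.1 kcal/mol. With another functional in the same basis set, set against B3LYP-D3(BJ)/def2-SVP, PBE0-D3(BJ)/def2-SVP//B3LYP-D3(BJ)/def2-SVP lowers the barrier, counted from the separated molecules, by 1.5 kcal/mol, both in electronic energy in the gas phase. With the basis set exchanged as well, set against B3LYP-D3(BJ)/def2-SVP, PBE0-D3(BJ)/def2-TZVP//B3LYP-D3(BJ)/def2-SVP raises the barrier, counted from the separated molecules, by 1.5 kcal/mol, both in electronic energy in the gas phase. For the remaining level, set against B3LYP-D3(BJ)/def2-SVP, ωB97X-D/def2-SVP//B3LYP-D3(BJ)/def2-SVP raises the barrier, counted from the separated molecules, by 4.2 kcal/mol, both in electronic energy in the gas phase.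

The reaction energies are treated next, in the same order of levels. The geometry's own level yields a reaction energy of -49.7 kcal/mol in electronic energy between the separate, relaxed molecules of the two sides at B3LYP-D3(BJ)/def2-SVP in the gas phase. Leaving out the dispersion term yields a reaction energy of -41.6 kcal/mol in electronic energy between the separate, relaxed molecules of the two sides at B3LYP/def2-SVP//B3LYP-D3(BJ)/def2-SVP in the gas phase. The two single points that share a functional give a reaction energy of -59.6 kcal/mol in electronic energy between the separate, relaxed molecules of the two sides at PBE0-D3(BJ)/def2-SVP//B3LYP-D3(BJ)/def2-SVP in the gas phase and a reaction energy of -52.7 kcal/mol in electronic energy between the separate, relaxed molecules of the two sides at PBE0-D3(BJ)/def2-TZVP//B3LYP-D3(BJ)/def2-SVP in the gas phase. The last single point returns a reaction energy of -57.3 kcal/mol in electronic energy between the separate, relaxed molecules of the two sides at ωB97X-D/def2-SVP//B3LYP-D3(BJ)/def2-SVP in the gas phase.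

What remains is the set of barriers themselves: the barrier in electronic energy above the separated molecules in the gas phase, always with the saddle point and the minima on both sides as optimised at B3LYP-D3(BJ)/def2-SVP, comes to 13.3 kcal/mol at B3LYP-D3(BJ)/def2-SVP, 23.5 kcal/mol at B3LYP/def2-SVP, 11.8 kcal/mol at PBE0-D3(BJ)/def2-SVP, 14.8 kcal/mol at PBE0-D3(BJ)/def2-TZVP and 17.6 kcal/mol at ωB97X-D/def2-SVP.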